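I start from the drawing, `C/[C:2](=[CH:1]/[C:4](C1OCCO1)=[O:7])[O:8][CH:3]=O>>C[C:2](/[CH:1]=[C:4](/C1OCCO1)[O:7][CH:3]=O)=[O:8]`, and from the groups on it. On the left, C2 carries a methyl group and the oxygen O8, and O8 carries the formyl carbon C3. C1 stands next to C2, bears one hydrogen and is double-bonded to C2. C4 holds the carbonyl oxygen O7 and the dioxolane ring. On the right, the formyl carbon sits on O7. So O7-C3 forms and O8-C3 breaks. C4-C1 rises to a double bond, and C2-O8 rises to a double bond. O7-C4 drops to a single bond, and C1-C2 drops to a single bond.

The step drawn here, read from left to right, is a 1,5-shift of an acyl group between the two oxygens of an enol ester of a 1,3-dicarbonyl compound.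

What should this cost? The forecaster pictured C3 bridged between the two oxygens. The forecaster reasoned that a ketone oxygen would be a weak attacker. The forecaster thought the bridged carbon would carry two long partial bonds and some charge separation. It argued that no assisting proton would ease the passage.

And where should it end? The forecaster reasoned that both sides had one ketone and one enol formate on the same double bond. It judged that the difference lay in which carbon carried the methyl and which carried the acetal ring. A ketone next to the methyl should be marginally better than one beside the acetal carbon. The ring oxygens should interact with the neighbouring double bond in the product. The forecaster expected the product to lie slightly below the reactant.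

Now I need a height. Unless something else is named, an energy here is an electronic energy at ωB97M-V/def2-TZVP on geometries from B3LYP-D3(BJ)/def2-SVP in the gas phase, and a barrier is counted from the reactant at its lowest located minimum. The calculation finds a 12.6 kcal/mol barrier in electronic energy above the reactant at its lowest located minimum at ωB97M-V/def2-TZVP//B3LYP-D3(BJ)/def2-SVP in the gas phase. Concerning the height of the climb, the blind forecast of 30.0 kcal/mol for the barrier in electronic energy above the reactant at its lowest located minimum at ωB97M-V/def2-TZVP//B3LYP-D3(BJ)/def2-SVP in the gas phase lies 17.4 kcal/mol over the calculated value.

I go through the kinds of energy one at a time. Zero-point energy is the vibrational energy that a molecule keeps even in its lowest state. With that term in, I get a 12.3 kcal/mol barrier in electronic energy with zero-point energy above the reactant at its lowest located minimum at ωB97M-V/def2-TZVP//B3LYP-D3(BJ)/def2-SVP in the gas phase. Next I note an 11.7 kcal/mol barrier in enthalpy above the reactant at its lowest located minimum at ωB97M-V/def2-TZVP//B3LYP-D3(BJ)/def2-SVP in the gas phase. Then comes a 13.5 kcal/mol barrier in free energy (harmonic, 1 atm) above the reactant at its lowest located minimum at ωB97M-V/def2-TZVP//B3LYP-D3(BJ)/def2-SVP in the gas phase. The low modes get their own treatment in a 13.1 kcal/mol barrier in free energy (low modes after Grimme, 1 atm) above the reactant at its lowest located minimum at ωB97M-V/def2-TZVP//B3LYP-D3(BJ)/def2-SVP in the gas phase. The standard state is my last change, and it brings a 13.5 kcal/mol barrier in free energy (harmonic, 1 M) above the reactant at its lowest located minimum at ωB97M-V/def2-TZVP//B3LYP-D3(BJ)/def2-SVP in the gas phase. Both changes at once bring a 13.1 kcal/mol barrier in free energy (low modes after Grimme, 1 M) above the reactant at its lowest located minimum at ωB97M-V/def2-TZVP//B3LYP-D3(BJ)/def2-SVP in the gas phase.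

Where does the count start? The minimum at the reactant end of the path is a starting point of its own, and from it I have a 12.6 kcal/mol barrier in electronic energy above the minimum at the reactant end of the path at ωB97M-V/def2-TZVP//B3LYP-D3(BJ)/def2-SVP in the gas phase.

Now, where does the step lead? The path ends with a reaction energy of -2.0 kcal/mol in electronic energy between the minima at the two ends of the path at ωB97M-V/def2-TZVP//B3LYP-D3(BJ)/def2-SVP in the gas phase. The two sides show a reaction energy of -2.0 kcal/mol in electronic energy between the separate, relaxed molecules of the two sides at ωB97M-V/def2-TZVP//B3LYP-D3(BJ)/def2-SVP in the gas phase. I also have a reaction energy of -2.2 kcal/mol in electronic energy between the minima at the two ends of the path at B3LYP-D3(BJ)/def2-SVP in the gas phase. The blind forecast of -2.0 kcal/mol for the reaction energy in electronic energy between the separate, relaxed molecules of the two sides at ωB97M-V/def2-TZVP//B3LYP-D3(BJ)/def2-SVP in the gas phase is exactly the calculated value and counts as a hit.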